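In `[H]/N=[C:2]([O:4]N)/[CH:7]=[CH:1]\O>>N=[C:2]=[CH:7][CH:1](O)[O:4]N` the bond C1-O4 has to be made and the bond C2-O4 has to be broken. The class of this step gathers steps that start from one molecule, drawn from two public data sets and recomputed alike, in each of which, as here, a carbon-oxygen bond forms, a carbon-oxygen bond breaks, a carbon-carbon single bond becomes a double bond and a carbon-carbon double bond becomes a single bond. In the steps of one class the same bonds change and the same ones share an atom; the members have at most 10 non-hydrogen atoms.

What does the reactant hold at these atoms? It is a single open chain. C2 carries three neighbours: a nitrogen joined by a double bond and bearing one hydrogen, the oxygen O4, and C7. O4 links C2 to the nitrogen of an amino group. C7 bears one hydrogen and is joined by a double bond to C1. C1 bears one hydrogen and a hydroxyl group. That end of the chain is an enol.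

What happens to the carbon chain between the two oxygen bonds? C1-C7 drops to a single bond, and C2-C7 rises to a double bond. At the saddle point the reacting atoms C1, C7, C2 and O4 form a ring of four atoms.

What is new in the product? C1 is now a saturated carbon bearing one hydrogen, the hydroxyl group and O4. C2 now has two neighbours, its nitrogen and C7, each joined by a double bond. The product is a ketenimine.

Electronic energies in the gas phase, barriers from the minimum at the reactant end of the path; both levels on geometries from B3LYP-D3(BJ)/def2-SVP. 61.4 kcal/mol at B3LYP/def2-SVP, 61.1 kcal/mol at B3LYP-D3(BJ)/def2-SVP: this step's barrier moves by -0.3 kcal/mol between the two. In its class, 302 steps computed alike, the same change comes to -0.4 kcal/mol in the median and to between -1.1 kcal/mol and +0.2 kcal/mol in eight of ten: this step lies inside that span. In the median the class hardly moves, by -0.4 kcal/mol: what matters is the allowance; the barrier at B3LYP-D3(BJ)/def2-SVP of a next step computed alike is estimated by its barrier at B3LYP/def2-SVP with the class's median added, give or take 0.7 kcal/mol: eight of ten or more of the counted steps lay inside. This step's own barriers, 61.4 kcal/mol at B3LYP/def2-SVP and 61.1 kcal/mol at B3LYP-D3(BJ)/def2-SVP, differ by 0.3 kcal/mol; the class's median added gives a sum of 61.0 kcal/mol, 0.1 kcal/mol away: within the allowance. The 302 steps counted include this step.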